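`C[CH:1]=O.[H]/N=[C:8](\N)[CH:6]=O`

The ring of four reacting atoms at the saddle point, C1, H1, C6 and C8, belongs to this reaction: `C[CH:1]=O.[H]/N=[C:8](\N)[CH:6]=O>>[H]/N=[C:8](\N)[C:1](C)=O.O=[CH2:6]`. In this step, as in every member of its class, a carbon-carbon bond forms, a carbon-hydrogen bond forms, a carbon-carbon bond breaks and a carbon-hydrogen bond breaks; the members are steps that start from two molecules, all from a public data set and recomputed here. The class takes in which changing bonds share an atom and leaves out all else in a structure; in size the members go up to 10 non-hydrogen atoms. Acetaldehyde, `C[CH:1]=O`, brings C1, a carbonyl carbon that bears a methyl group, a doubly bonded oxygen and the hydrogen H1. Its partner, `[H]/N=[C:8](\N)[CH:6]=O`, brings two directly bonded carbons. C8 bears an amino group and a doubly bonded imine nitrogen with a hydrogen of its own, and C6 is a formyl carbon with a doubly bonded oxygen and one hydrogen of its own. On the side of acetaldehyde, C1-H1 breaks; on the side of its partner, C8-C6 breaks. Between the two molecules, H1-C6 forms and C1-C8 forms. The ketone `[H]/N=[C:8](\N)[C:1](C)=O` holds the new bond C1-C8: C1 now bears C8 in place of H1, and C8 bears C1 in place of C6. Formaldehyde, `[CH2:6]=O`, holds the new bond H1-C6, and C6 now bears two hydrogens and its oxygen. The two barriers are taken from the separated molecules; one level serves throughout, B3LYP-D3(BJ)/def2-SVP in the gas phase, for geometries and harmonic frequencies too; in this class two molecules meet at the saddle point. Zero-point energy is what a molecule's vibrations keep at absolute zero; a barrier takes in its change from starting point to saddle point. This step's barrier goes from 67.5 kcal/mol in electronic energy to 66.6 kcal/mol with zero-point energy: by -0.9 kcal/mol. -1.5 kcal/mol is the median correction over 85 of the class's steps, and -2.5 kcal/mol to -0.6 kcal/mol holds four in five of them; the step told here lies inside that range. With only the electronic barrier of a further step in hand: take off 1.5 kcal/mol, keep 1.0 kcal/mol as margin; at least four of five counted steps lay inside. What the median correction gives here, 66.0 kcal/mol, misses the computed 66.6 kcal/mol by 0.6 kcal/mol: inside the margin. B3LYP-D3(BJ)/def2-SVP puts this step's electronic barrier too low: on the same geometries ωB97M-V/def2-TZVP gives 76.1 kcal/mol.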